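`CC[C@@:6]1(C2CC2)[CH2:8][C:1](=O)[O:9]1>>CC[C:6](C1CC1)=[CH2:8].O=[C:1]=[O:9]`

`CC[C@@:6]1(CC(=O)OC)[CH2:8][C:1](=O)[O:9]1>>CC[C:6](CC(=O)OC)=[CH2:8].O=[C:1]=[O:9]`

As drawn, from left to right, either reaction is a loss of carbon dioxide from a beta-lactone ([2+2] cycloreversion to an alkene).

The cyclopropyl member and the (methoxycarbonyl)methyl member differ at one position: the group on C6. In the cyclopropyl member this group is a ring of three carbons, joined to C6 through one of them; in the (methoxycarbonyl)methyl member it is a methylene that carries a methyl ester. Each reactant is a beta-lactone with a four-membered ring of C6, C8, C1 and O9. C1 is the carbonyl carbon, bonded to the ring oxygen O9 and to the ring methylene C8. C6 is bonded to O9 and C8, and bears an ethyl group beside the varied group. In both reactions C8-C1 and C6-O9 break, and neither reaction joins a new pair of atoms. C8-C6 rises to a double bond, and O9-C1 rises to a double bond. The varied group is attached directly to C6, a reacting atom. The ester carbonyl of the (methoxycarbonyl)methyl member lies one carbon further off. The products are carbon dioxide, which holds C1 and O9, and an alkene with a terminal methylene at C8 and with the ethyl group and the varied group on C6.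

The zero of both barriers is the reactant at its lowest located minimum; both kinds of energy rest on the geometries computed at B3LYP-D3(BJ)/def2-SVP, and the harmonic frequencies are computed there too; every barrier below is computed at B3LYP-D3(BJ)/def2-SVP in the gas phase; no lower barrier is named where the two lie within 1.0 kcal/mol; 298.15 K and 1 atm, ideal gas, are the conditions of the free energies.

The barriers in electronic energy are 31.4 kcal/mol for the cyclopropyl member and 35.1 kcal/mol for the (methoxycarbonyl)methyl member; the gap is 3.7 kcal/mol, and the lower barrier is the cyclopropyl member's.

In free energy the barrier is 28.1 kcal/mol for the cyclopropyl member and 33.2 kcal/mol for the (methoxycarbonyl)methyl member; the cyclopropyl member's is the lower by 5.1 kcal/mol.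

Between electronic energy and free energy the two barriers move by -3.3 kcal/mol (the cyclopropyl member) and -1.9 kcal/mol (the (methoxycarbonyl)methyl member); with its sign, as the (methoxycarbonyl)methyl member's barrier less the cyclopropyl member's, the gap reads +3.7 kcal/mol and then +5.1 kcal/mol: a move of 1.4 kcal/mol.

Among 196 counted pairs that 106 reactions of the class form, by size, the median move is 3.1 kcal/mol for a barrier and 0.3 kcal/mol for a gap, and eight gaps of ten move by 0.7 kcal/mol or less; the order that is called in electronic energy, in 151 pairs, stands in free energy in 142, is turned round in none and is too close to call in 9; this pair is among those counted.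

When a further pair of the class is taken up, the gap in electronic energy stands for the gap in free energy, give or take 0.7 kcal/mol in eight cases of ten; a barrier by itself moves by 3.1 kcal/mol in the median, at least twice as far as a gap (0.3 kcal/mol); what is counted is what the change of the kind of energy does to a pair's gap, not the error of the harmonic treatment.

This pair's own move of the gap, 1.4 kcal/mol, lies beyond the 0.7 kcal/mol that covers eight cases of ten; the pair's order holds: the cyclopropyl member has the lower barrier in electronic energy and in free energy.

How often such an estimate holds was counted on some computed cases of the class; for further cases it may hold less often.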